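Question: how does the transfer of an oxygen atom from `CC(=O)OO` to `C=C` run along its path, where does the transition state lie, and how high is the barrier?

Start from the drawn structures. The alkene `[CH2:7]=[CH2:5]` carries nothing but hydrogen atoms on C7 and C5, and the two carbons are alike. In the peracid `C[C:6](=[O:10])[O:3][OH:8]` the carbon C6 bears a methyl group, the carbonyl oxygen O10 and the oxygen O3. O3 is joined to the terminal oxygen O8, and O8 carries H8. The products are the three-membered ring `[CH2:7]1[CH2:5][O:8]1` and the acid `C[C:6]([OH:10])=[O:3]`. Comparing the two sides gives the list of changes. C7-O8 forms and C5-O8 forms, which puts O8 across the former double bond. O8-O3 breaks, O8-H8 breaks, and H8-O10 forms, which moves the hydrogen to the former carbonyl oxygen. C7-C5 and C6-O10 drop to single bonds, and C6-O3 rises to a double bond.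

What would one expect from this alone? The forecaster reasoned that nothing on either of the equivalent carbons could draw the oxygen toward one end, so that the two new carbon-oxygen bonds should grow alike. It thought that the methyl group was too remote to push or pull on the peroxy oxygen. The forecaster pictured the hydrogen shift riding along with the cleavage of the oxygen-oxygen bond in a cyclic arrangement, so that the path should run as one continuous event with one transition state. The forecaster argued that a weak oxygen-oxygen bond and products lying below the reactants should place the transition state early. For the barrier it expected a moderate value, above that of alkyl-substituted alkenes.

Now the computed path, from the reactant end. Two conventions come beforehand: bond orders are Wiberg bond orders in the IAO basis, and what follows is electronic energy at B3LYP-D3(BJ)/def2-SVP in the gas phase wherever nothing else is named, with each barrier counted from the complex of the two partners.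

Near the start of the stretch, look at where O8 stands relative to the two carbons and at where H8 sits between its two oxygens: 3% into the stretch of the path in which the bonds change, the electronic energy at B3LYP-D3(BJ)/def2-SVP in the gas phase stands at 8.4 kcal/mol above the complex of the two partners; C7-O8 is 2.44 Å long (bond order 0.05), C5-O8 is 2.45 Å long (0.05), H8-O10 is 1.72 Å long (0.10), O8-H8 is 0.99 Å long (0.74), O8-O3 is 1.47 Å long (0.92).

The next thing to look at is the top of the profile, with the same five bonds in view, above all the peroxide link and the pair of contacts from O8 to carbon. There, 49% into that stretch the energy stands at 20.7 kcal/mol; C7-O8 is 2.00 Å long (bond order 0.37), C5-O8 is 2.03 Å long (0.36), H8-O10 is 1.56 Å long (0.19), O8-H8 is 1.03 Å long (0.67), O8-O3 is 1.87 Å long (0.49).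

Where does the saddle point lie in this stretch? The calculation finds that the transition state comes at 48% of the stretch of the path in which the bonds change. Regarding its position, the blind forecast that the transition state would be early holds: judged by how far the bond changes have come, the transition state is early.

Do the two bonds from O8 to carbon change side by side? C7-O8 reaches half of its change at 58% of the stretch of the path in which the bonds change, and C5-O8 reaches half of its change at 59% of that stretch. On their sequence, the blind forecast that the two bonds would change together along the path holds: along the path C7-O8 and C5-O8 change together.

How does the hydrogen transfer relate to the peroxide cleavage? In the calculation, along the path O8-O3 changes before O8-H8, and along the path H8-O10 and O8-H8 change together. The blind forecast that the path would run in one stage holds: the path has a single stage.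

How high is the climb? The path's own top corresponds to a barrier of 20.7 kcal/mol in electronic energy above the complex of the two partners at B3LYP-D3(BJ)/def2-SVP in the gas phase. A single-point energy on the same geometries yields a barrier of 29.6 kcal/mol in electronic energy above the complex of the two partners at ωB97M-V/def2-TZVP//B3LYP-D3(BJ)/def2-SVP in the gas phase. As to the height, the blind forecast of 16.0 kcal/mol for the barrier in electronic energy above the complex of the two partners at B3LYP-D3(BJ)/def2-SVP in the gas phase came out 4.7 kcal/mol too low.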